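Notes to self on this proton step. The forecaster could see the drawn structures and the list of bonds that change, and it could see no computed number: no energy, no length, no bond order. What it had in front of it: `[NH+:8]1(CCCN(CCC1)c1cncc(c1)OC)[C@:4](OC(C)(C)C)(Oc1ccccc1)[O-:3].c1ccc[nH:10][c:7]1=[O:9]>>c1cc(ccc1)O[C@@:4]([OH:3])(OC(C)(C)C)[N:8]1CCCN(CCC1)c1cc(OC)cnc1.c1cc[n:10][c:7]([OH:9])c1`. The drawing shows a proton relay via 2-pyridone that turns a zwitterionic tetrahedral adduct into the neutral form.

Reading the drawing slowly. In the substrate, N8 is a ring nitrogen that bears H8 and a formal plus charge. C4 sits on N8 and bears O3, which has a formal minus charge, along with a phenoxy oxygen and a tert-butoxy oxygen. In the pyridone, N10 bears H10, and O9 sits on C7, the ring carbon next to N10. On the right of the arrow, O3 bears the former H10 and O9 bears the former H8, and neither N8 nor N10 carries a hydrogen. The right side shows no formal charges. Two bonds form, O3-H10 and H8-O9, and two break, N8-H8 and N10-H10.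

Now the forecaster's reasoning, before any numbers. The forecaster reasoned that charge separation across a single carbon would be very costly in the gas phase. It judged the alkoxide to be a far stronger base than the nitrogen anion of the pyridone. The forecaster thought the electronic cost would be mostly a small reorganisation of a tight cyclic pair. The barrier should be very small, the forecaster concluded. It reasoned that the alkoxide would be the most powerful driver, and that N10-H10 should be clearly stretched and close to the midpoint of the transfer. The forecaster thought H8 would be drawn towards O9 as the pyridone ring gained anionic character. It expected H8-O9 to be long at the transition state because H8 should have only partly left N8.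

On to the calculation. The origin of both energies and geometries is a neural network potential, OrbMol v2. As the convention for these notes, barriers count from the reactant-side minimum, as gas-phase electronic energy; in that minimum the molecules form one complex.

Height comes first. Computed, this step has a barrier of 7.0 kcal/mol. The blind forecast of 2.5 kcal/mol for the barrier lies 4.5 kcal/mol under the calculated value. Next comes a reaction energy of 2.5 kcal/mol from one end of the path to the other, the products lying together as one complex. A single arrangement and conformer of the partners was followed, and a lower one is not ruled out.

Then the bonds, with one definition to keep in mind: the Wiberg bond orders are those of GFN2-xTB. The optimised reactant has N8-H8 of length 1.04 Å at the reactant end and N10-H10 measuring 1.05 Å at the start of the path. Over at the saddle point, the pyridone nitrogen has N10-H10 of length 1.60 Å at the saddle and an N10-H10 bond order of 0.15. The guess of 1.28 Å for N10-H10 is 0.32 Å shorter than the calculated value. On the other nitrogen, the same structure has N8-H8 at 1.21 Å at the saddle point and an N8-H8 bond order of 0.53. N10-H10 at the transition state, 1.60 Å, is longer than N8-H8, 1.21 Å.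

For comparison, the product has O3-H10 of length 0.99 Å at the product end of the path and H8-O9 measuring 1.00 Å at the product end. Back at the transition state, the substrate's oxygen shows O3-H10 at 1.03 Å at the saddle and an O3-H10 bond order of 0.70. The two carbon-oxygen bonds show a C4-O3 bond order of 1.06 and an O9-C7 bond order of 1.29. Last item for these notes is the pyridone oxygen, where the transition state has H8-O9 at 1.31 Å at the saddle point and an H8-O9 bond order of 0.35. The forecast of 1.42 Å for H8-O9 is 0.11 Å longer than the calculated value. The potential aims to copy ωB97M-V with def2-TZVPD. A shift fitted to DFT on related steps lowered the energy of the saddle point by three tenths of a kcal/mol. Zero-point energy is left out of the electronic energies, and a hydrogen moves in this step.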